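We begin with what the forecaster could see: the structures, the bonds that change, the level, the medium and what was asked. It saw no number of the calculation. Here is the reaction on our board: `c1c(F)c(F)c(c(F)c1)-c1n(-c2ccc(cc2)Cl)cn[c:9]1[Cl:7].[n-:8]1cccc1>>c1(F)c(-c2n(cn[c:9]2-[n:8]2cccc2)-c2ccc(Cl)cc2)c(F)c(F)cc1.[Cl-:7]`. The change drawn is an attack of an anion on a halogen-bearing aromatic carbon.

Let us read the drawing together. The substrate holds a five-membered ring with two nitrogens. That ring also carries a trifluorophenyl group and a chlorophenyl group. One of its carbons, C9, carries Cl7. The pyrrolide is a five-membered ring as well. Its nitrogen, N8, bears the negative charge. C9-N8 forms and C9-Cl7 breaks, and chloride is the second product.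

Now the forecaster's reasoning. The forecaster reasoned that a five-membered, electron-rich ring would take up added negative charge poorly. It expected the ring nitrogen next to the attacked carbon to give the main help by taking up charge. The forecaster judged the pyrrolide a delocalized and fairly weak nucleophile, with limited driving force for its attack. The forecaster assumed that the two partners would attract each other strongly, and that this binding would be partly given up to reach the attack geometry. The forecaster inferred one figure for the barrier from these factors. For the transition state it pictured a fairly central structure. The forecaster reasoned that the poorly activated ring would require a close approach of the nucleophile before chloride departs. The forecaster expected the carbon-chlorine bond to be clearly stretched from its normal length. The forming carbon-nitrogen bond should remain longer than its final value.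

We turn to the numbers. The origin of the structures and energies is a neural network potential, OrbMol v2. Barriers count from the two partners' complex, as gas-phase electronic energy, unless said otherwise.

How high is the step? The computation shows a barrier that comes to 29.9 kcal/mol. The blind guess of 25.0 kcal/mol for the barrier turned out 4.9 kcal/mol too low. For the step as a whole we write down a -29.3 kcal/mol reaction energy between the two end minima, with the products still together as one complex. A single starting conformer underlies the barrier.

Now we look at the saddle point itself. Bond orders (Wiberg) and charges are from GFN2-xTB. The pyrrolide has given up charge at the transition state, and the substrate has taken up charge at the saddle point.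

The product has a C9-N8 distance of 1.39 Å at the product end. The saddle point shows C9-N8 with a bond order of 0.38 at the saddle point and C9-N8 at 2.01 Å at the saddle point. The forecast of 1.85 Å for C9-N8 lay 0.16 Å too short.

The bond to chlorine comes next. The reactant has a C9-Cl7 separation of 1.72 Å at the start of the path. The saddle point shows C9-Cl7 with a bond order of 0.95 in the transition state and C9-Cl7 at 1.75 Å in the transition state. The forecast of 2.15 Å for C9-Cl7 turned out 0.40 Å too long. The potential imitates ωB97M-V in def2-TZVPD. The energy of the saddle point was lowered by three tenths of a kcal/mol, to agree with DFT on like steps.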